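The forecaster saw the structures, the bonds that change, the level, the medium and the question. It saw no number of the calculation. I start from the same place. Here is the reaction: `C/[CH:2]=[S+:6]/[O-:7].C[C:4]#[C:8]c1ccoc1>>C[C@@H:2]1[S:6][O:7][C:4](C)=[C:8]1c1ccoc1`. The step drawn here, read from left to right, is a 1,3-dipolar cycloaddition of a sulfine (a thiocarbonyl oxide) to an alkyne. Partner A is `C/[CH:2]=[S+:6]/[O-:7]`, which bears C2, S6 and O7, and partner B is `C[C:4]#[C:8]c1ccoc1`, which bears C4 and C8.

I read the atoms. In partner A, C2 carries a methyl group and one hydrogen. It is double-bonded to S6. S6 has the formal plus charge and O7 the formal minus charge. In partner B, C4 carries a methyl group and C8 carries the furan ring. C4 and C8 share a triple bond. Two bonds form: C2-C8 and O7-C4. The product has a ring of five atoms: C2, S6, O7, C4 and C8. I check the drawing. C2-S6 is double on the left and single on the right. C8-C4 is triple on the left and double on the right.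

Now the forecaster's line of thought. The forecaster reasoned that O7 was the nucleophilic end of the sulfine and would reach for C4. It reasoned that the positive sulfur made C2 electrophilic and that C2 would close on C8. The forecaster expected both new bonds to be within bonding range at the transition state. It argued that the alkyne was a poor partner and would demand a compact transition state. The forecaster thought an alkyne was stiffer and less polarizable than an alkene. It expected that stiffness to show in the barrier. The forecaster concluded that the transition state should sit midway along the path since both new bonds would be partly formed and the alkyne only partly bent.

I turn to the calculation. The saddle point on the path has a single imaginary frequency of 435i cm-1. I look at what moves in that mode. C2-C8 makes up 51% of the stretching of the two forming bonds in the imaginary mode, and O7-C4 makes up 49% of the stretching of the two forming bonds in the imaginary mode.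

Take the carbon-carbon bond. The optimised structure has C2-C8 at 2.30 Å at the transition state. The forecast of 2.40 Å for C2-C8 came out 0.10 Å too long, which counts as a hit. Now the bond to oxygen. Here the computed geometry has O7-C4 at 2.06 Å. The forecast of 2.15 Å for O7-C4 came out 0.09 Å too long, which counts as a hit. For scale, the two bonds end as C2-C8 at 1.52 Å at the product end of the path and O7-C4 at 1.36 Å.

How far have the bonds come? The bond orders are of Wiberg's kind, in the IAO basis and the charges are IAO charges, at B3LYP-D3(BJ)/def2-SVP. The new bonds show C2-C8 with a bond order of 0.31 at the transition state and O7-C4 with a bond order of 0.33. The bonds of the partners show C2-S6 with a bond order of 1.35, C8-C4 with a bond order of 2.35 and S6-O7 with a bond order of 1.12. The two forming bonds have made 31% of their change in bond order on average. The blind forecast that the transition state would be central does not hold: this is an early transition state. As for the two new bonds, C2-C8 and O7-C4 are about equally far along at the transition state. Seen along the whole path, along the path the bonds change in one stage.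

I commit to energy now. What follows is free energy (harmonic, 1 M) at ωB97M-V/def2-TZVP on geometries from B3LYP-D3(BJ)/def2-SVP in the gas phase wherever nothing else is named, with each barrier counted from the complex of the two partners. The step as a whole comes with a reaction energy in free energy (harmonic, 1 M) between the minima at the two ends of the path at ωB97M-V/def2-TZVP//B3LYP-D3(BJ)/def2-SVP in the gas phase that comes to -38.0 kcal/mol.

What does it cost to bend the two partners? The electronic distortion energy of partner B at B3LYP-D3(BJ)/def2-SVP in the gas phase, 13.2 kcal/mol, is larger than that of partner A, 11.7 kcal/mol. Against that the calculation sets an electronic interaction energy of -13.3 kcal/mol between the two distorted partners at the transition state at B3LYP-D3(BJ)/def2-SVP in the gas phase.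

I try the continuum models next. Going from the gas phase to the SMD (solvation model based on density) continuum model of toluene at B3LYP-D3(BJ)/def2-SVP, in electronic energy, raises the barrier, counted from the separated molecules, by 2.6 kcal/mol. Going from the gas phase to the SMD (solvation model based on density) continuum model of acetonitrile at B3LYP-D3(BJ)/def2-SVP, in electronic energy, raises the barrier, counted from the separated molecules, by 4.0 kcal/mol.

Now the climb from the complex. The barrier in free energy (harmonic, 1 M) above the complex of the two partners in the gas phase, always with the saddle point and the minima on both sides as optimised at B3LYP-D3(BJ)/def2-SVP, comes to 23.4 kcal/mol at B3LYP-D3(BJ)/def2-SVP, 28.2 kcal/mol at B3LYP-D3(BJ)/def2-TZVP, 25.2 kcal/mol at M06-2X/6-31G(d), 32.2 kcal/mol at ωB97X-D/def2-TZVP and 30.1 kcal/mol at ωB97M-V/def2-TZVP. The blind forecast of 24.0 kcal/mol for the barrier in free energy (harmonic, 1 M) above the complex of the two partners at ωB97M-V/def2-TZVP//B3LYP-D3(BJ)/def2-SVP in the gas phase came out 6.1 kcal/mol too low.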